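How high is the barrier on each of the two ways in which `CC[C:2](C)=[N+:9]=[N-:5]` can add across the triple bond of `C[C:3]#[C:6]OC`, and what separates the two transition states?

In the diazo compound, C2 carries a methyl group and an ethyl group and is doubly bonded to N9, which is doubly bonded to the terminal N5. N9 bears a formal positive charge and N5 a formal negative one. In the alkyne, C6 carries the methoxy group and C3 carries a methyl group. Two bonds form on each path, and each path closes a ring of five atoms.

The two paths differ in which alkyne carbon meets which end of the diazo unit. The path named methoxy-bearing carbon at carbon is `CC[C:2](C)=[N+:9]=[N-:5].CO[C:6]#[C:3]C>>CC[C@@:2]1(C)[N:9]=[N:5][C:3](C)=[C:6]1OC`: C2-C6 forms and N5-C3 forms, and the product is `CC[C@@]1(C)N=NC(C)=C1OC`. The path named methoxy-bearing carbon at nitrogen is `CC[C:2](C)=[N+:9]=[N-:5].CO[C:6]#[C:3]C>>CC[C@:2]1(C)[N:9]=[N:5][C:6](OC)=[C:3]1C`: C2-C3 forms and N5-C6 forms, and the product is `CC[C@:2]1(C)[N:9]=[N:5][C:6](OC)=[C:3]1C`. On both paths C2-N9 drops to a single bond and C3-C6 drops to a double bond.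

The forecaster reasoned that the methoxy oxygen would donate strongly into the triple bond. It reasoned, mistakenly, that this donation would shrink the coefficients on C6 in both frontier orbitals and leave the large coefficient on C3; that holds for the occupied orbital, but in the empty one such donation puts the larger coefficient on C6. The forecaster expected that the large coefficient of the diazo compound would lie on C2 in its occupied frontier orbital and on N5 in its empty one. From its mistaken premise about the alkyne, it reasoned that pairing the large coefficients would join C2 to C3 and close N5 onto C6. On that premise, joining C2 to C6 should gain less stabilisation from the supposedly small amplitude there. The forecaster expected that the methoxy-bearing carbon at nitrogen path would have the lower barrier. The forecaster guessed a size for the gap as well.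

Barriers are counted from the complex of the two partners; unless something else is named they are given in electronic energy, in the gas phase, at ωB97M-V/def2-TZVP//B3LYP-D3(BJ)/def2-SVP. The blind forecast that the methoxy-bearing carbon at nitrogen path would have the lower barrier does not hold: the barrier in electronic energy above the complex of the two partners at ωB97M-V/def2-TZVP//B3LYP-D3(BJ)/def2-SVP in the gas phase on the methoxy-bearing carbon at carbon path, 15.3 kcal/mol, is lower than that on the methoxy-bearing carbon at nitrogen path, 18.8 kcal/mol. As for the size of the gap, the blind forecast of 3.0 kcal/mol for the gap by which the methoxy-bearing carbon at nitrogen path would lie below the other, both barriers taken in electronic energy above the complex of the two partners at ωB97M-V/def2-TZVP//B3LYP-D3(BJ)/def2-SVP in the gas phase, came out 6.5 kcal/mol too large.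

How far have the bonds come at each saddle point? The bond orders are of Wiberg's kind, in the IAO basis, at B3LYP-D3(BJ)/def2-SVP. With C2 meeting C6, C2-C6 has made 27% of its change in bond order at the transition state of the methoxy-bearing carbon at carbon path, and N5-C3 has made 18% of its change in bond order. That saddle point shows a synchronicity of 0.80 at the transition state of the methoxy-bearing carbon at carbon path. With C2 meeting C3, C2-C3 has made 24% of its change in bond order at the transition state of the methoxy-bearing carbon at nitrogen path, and N5-C6 has made 20% of its change in bond order. That saddle point shows a synchronicity of 0.90 at the transition state of the methoxy-bearing carbon at nitrogen path.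

Now the two transition states side by side. The mean share of their change in bond order that the two forming bonds have made at the transition state of the methoxy-bearing carbon at nitrogen path, 22%, and that at the transition state of the methoxy-bearing carbon at carbon path, 22%, are about the same. The synchronicity at the transition state of the methoxy-bearing carbon at nitrogen path, 0.90, is larger than that at the transition state of the methoxy-bearing carbon at carbon path, 0.80. In the calculation, the transition state is early in both paths.

The methoxy-bearing carbon at carbon path is favoured over the methoxy-bearing carbon at nitrogen path, of the paths computed. By the computed barriers, the barrier in electronic energy above the complex of the two partners at ωB97M-V/def2-TZVP//B3LYP-D3(BJ)/def2-SVP in the gas phase of the methoxy-bearing carbon at carbon path lies 3.5 kcal/mol below that of the methoxy-bearing carbon at nitrogen path.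

At the product end, the reaction energy in electronic energy between the minima at the two ends of the path at ωB97M-V/def2-TZVP//B3LYP-D3(BJ)/def2-SVP in the gas phase on the methoxy-bearing carbon at carbon path, -63.9 kcal/mol, is higher than that on the methoxy-bearing carbon at nitrogen path, -66.5 kcal/mol.

For comparison, the method of the geometries gives a barrier on the methoxy-bearing carbon at carbon path of 14.3 kcal/mol in electronic energy above the complex of the two partners at B3LYP-D3(BJ)/def2-SVP in the gas phase. It also gives a barrier on the methoxy-bearing carbon at nitrogen path of 17.2 kcal/mol in electronic energy above the complex of the two partners at B3LYP-D3(BJ)/def2-SVP in the gas phase.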